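The bonds to be made and broken in this step are named by the atom labels of the reaction `O=[C:2](O)[O:1]O.C=[CH:9]C>>C=[C:9](C)[C:2](=O)O.O[OH:1]`. This step is classed by the bonds that change in it: a carbon-carbon bond forms, a hydrogen-oxygen bond forms, a carbon-hydrogen bond breaks and a carbon-oxygen bond breaks; the other members are steps that start from two molecules, taken from a public data set and computed anew, that share this pattern. The class takes in which changing bonds share an atom and leaves out all else in a structure; in size the members go up to 10 non-hydrogen atoms. The oxygen-bearing reactant, `O=[C:2](O)[O:1]O`, is built on the carbonyl carbon C2, which carries a doubly bonded oxygen, a hydroxyl group and the peroxy oxygen O1. O1 is singly bonded to C2 and carries a hydroxyl group of its own. The other reactant, `C=[CH:9]C`, is propene, a chain of three carbons. Its middle carbon C9 is joined by a double bond to a methylene end and by single bonds to a methyl group and to the hydrogen H9. H9 therefore stands on a doubly bonded carbon, and the methyl hydrogens carry no label. Neither molecule has a formal charge. Between these two molecules, C9-H9 breaks and H9-O1 forms, while C2-O1 breaks and C9-C2 forms. At the saddle point the reacting atoms C9, C2, O1 and H9 form a ring of four atoms. New in methacrylic acid, `C=[C:9](C)[C:2](=O)O`, is the C9-C2 bond: C9 now bears the carboxylic acid group in place of H9. New in hydrogen peroxide, `O[OH:1]`, is the H9-O1 bond: O1 now bears the former H9 in place of C2. Measured from the separated molecules, the two barriers share one level, B3LYP-D3(BJ)/def2-SVP, which also gave geometries and harmonic frequencies; each gas counts as ideal, 1 atm, 298.15 K; in this class two molecules meet at the saddle point. The Gibbs free energy of activation is the electronic barrier plus the changes in zero-point energy and thermal enthalpy, plus the entropy term, which is minus the temperature times the change in entropy. This step's barrier: 65.6 kcal/mol in electronic energy, 75.0 kcal/mol in free energy; the correction is +9.4 kcal/mol. Two molecules become one unit at the saddle point, so free motion turns into vibration: the entropy term alone comes to +12.3 kcal/mol. The class is counted over 71 steps: their median correction is +8.2 kcal/mol, and four in five of them fall between +6.4 kcal/mol and +9.4 kcal/mol; the step told here lies at the upper end of that range. With 8.2 kcal/mol added, the electronic barrier met the barrier in free energy within 1.8 kcal/mol in at least four of five counted steps; the same serves for a further step of the class. The rule's answer for this step is 73.8 kcal/mol, the calculated barrier 75.0 kcal/mol; they part by 1.2 kcal/mol: inside the margin.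

How often such an estimate holds was counted on some computed cases of the class; for further cases it may hold less often.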